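Bonds to make, as drawn in `C/[N:5]=[N+:2](\C)[N-:9]C.C[C:3]#[C:1]C>>C[N:5]1[N:2](C)[N:9](C)[C:1](C)=[C:3]1C`: N5-C3 and N9-C1 form, and N5-N2 drops to a single bond. As drawn, from left to right, this step is a 1,3-dipolar cycloaddition of an azimine to an alkyne. My notes on the left side: two molecules. The azimine is an open chain of three nitrogens, N5, N2 and N9, with the double bond at the N5 end, the formal plus charge on the central N2 and the formal minus charge on the terminal N9. The alkyne is a chain of four carbons with the triple bond C3-C1 at its centre. Right side: one molecule, neutral at every atom as drawn. N5-C3 ties one end of the nitrogen chain to one alkyne carbon and N9-C1 ties the other end to the other carbon, closing a five-membered ring of three nitrogens and two carbons. C3-C1 is now the one double bond of that ring. Methyl groups: each of the four atoms that take a new bond, N5, N9, C1 and C3, carries one, and N2 carries the fifth.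

Throughout this class two molecules become one; a single level serves throughout, B3LYP-D3(BJ)/def2-SVP in the gas phase, for geometries and harmonic frequencies too; each reaction energy is the difference between the separate, relaxed molecules of the two sides: what the product side has, less what the reactant side has; each species counts as an ideal gas at 1 atm, 298.15 K. In electronic energy the reaction energy is -51.2 kcal/mol, in free energy -34.2 kcal/mol: this step's correction comes to +17.0 kcal/mol. The entropy term alone comes to +14.4 kcal/mol: the product is one molecule where two moved and turned freely, and that motion is now vibration; the remaining +2.6 kcal/mol of the correction comes from zero-point energy and thermal enthalpy. Taking every class together, over 22,021 computed steps in which two molecules become one, none larger than 28 non-hydrogen atoms, the median correction is +18.1 kcal/mol, four in five from +16.1 kcal/mol to +19.7 kcal/mol; where no class is known, add 18.1 kcal/mol to the electronic reaction energy and keep a margin of 2.0 kcal/mol. The margin is too narrow for some kinds of joining, though, whose correction is only about 15 kcal/mol. In this class by itself 413 steps are counted: a median correction of +17.3 kcal/mol, with four in five from +15.5 kcal/mol to +18.9 kcal/mol; this step's own correction lies inside that range. Knowing the class sharpens the estimate: add 17.3 kcal/mol to the electronic reaction energy of a further step to reach the one in free energy, margin 1.8 kcal/mol (how far that range reaches from its median); it is the correction's spread that the margin measures: how accurate the reaction energy is at this level is another matter. On this step, by the count of molecules alone, -51.2 kcal/mol plus 18.1 kcal/mol gives -33.1 kcal/mol, 1.1 kcal/mol from the computed -34.2 kcal/mol: inside the count's margin of 2.0 kcal/mol. Worked with the class's median, -51.2 kcal/mol plus 17.3 kcal/mol comes to -33.9 kcal/mol, 0.3 kcal/mol from the computed -34.2 kcal/mol, inside the class's margin of 1.8 kcal/mol; the nearer estimate is the class's.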